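Which bonds change between the labelled atoms in `C[C:4]1=[N+:1]([O-:5])CCC1.CC[C:8]#[C:2]C>>CC[C:8]1=[C:2](C)[O:5][N:1]2CCC[C@@:4]21C`, and what barrier does this step carry? C4, the carbon of the carbon-nitrogen double bond, bears a methyl group, and its neighbour N1 bears O5; on the alkyne, C2 bears a methyl group and C8 an ethyl group. The step drawn here, read from left to right, is a 1,3-dipolar cycloaddition of a nitrone to an alkyne. The nitrone is a five-membered ring of C4, N1 and three methylene groups, with a positive formal charge on N1 and a negative one on O5. Two bonds form: C4-C8 joins the ring carbon to the ethyl-bearing alkyne carbon, and O5-C2 joins the oxygen to the methyl-bearing alkyne carbon. C4-N1 drops to a single bond, and C8-C2 drops to a double bond. The product is bicyclic: a new five-membered ring of C8, C2, O5, N1 and C4 shares the C4-N1 bond with the ring of the nitrone. Neither N1 nor O5 carries a formal charge in the product, and C4 is drawn as a stereocentre. Barriers are told in electronic energy, at B3LYP-D3(BJ)/def2-SVP; no structure was relaxed in a solvent model: each such model acts on the gas-phase geometries as they are; the zero of every barrier is the separated molecules. This step has a barrier of 11.5 kcal/mol in the gas phase and one of 15.8 kcal/mol in a conductor-like polarizable continuum model of acetonitrile; that makes a shift of +4.3 kcal/mol. Among the steps counted for the class, 473 in all, the same change of medium shifts the barrier by +3.8 kcal/mol in the median, and by +2.3 kcal/mol to +5.1 kcal/mol in eight of ten; this step is one of the counted; it lies within that span. Should a further step of the class come up, to get the barrier in the conductor-like model of acetonitrile, add 3.8 kcal/mol to the one in the gas phase, plus or minus 1.5 kcal/mol, the span's greatest distance from the median; no error of a continuum model is in that margin, only the spread of the shift. For the step at hand, 11.5 kcal/mol plus 3.8 kcal/mol gives 15.3 kcal/mol, beside 15.8 kcal/mol computed in the conductor-like model of acetonitrile, so that 0.5 kcal/mol lies between the two, inside the margin; with nothing added the gap would be 4.3 kcal/mol.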